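`CCOC(=O)/[C:11]([CH:8]=[CH2:10])=[CH:9]/[CH:6]=[CH:2]\[CH3:3]>>CCOC(=O)[C:11](=[CH:8]/[CH3:10])/[CH:9]=[CH:6]\[CH:2]=[CH2:3]`

`Fc1c(F)c(F)c(/[C:11]([CH:8]=[CH2:10])=[CH:9]/[CH:6]=[CH:2]\[CH3:3])c(F)c1F>>Fc1c(F)c(F)c([C:11](=[CH:8]/[CH3:10])/[CH:9]=[CH:6]\[CH:2]=[CH2:3])c(F)c1F`

Read from left to right, both reactions drawn here are of one class: each is a [1,7]-sigmatropic hydrogen shift.

One thing differs between these two starting materials: the group on C11. The ethoxycarbonyl member has an ethyl ester there, attached through its carbonyl carbon. The pentafluorophenyl member has a benzene ring there, with five fluorines on it, attached through the sixth ring carbon. The rest of each molecule is the same open chain of seven carbons, C10, C8, C11, C9, C6, C2 and C3, drawn as a conjugated triene. It has a methylene end at C10 and a methyl group at C3, and three double bonds: C8-C10, C9-C11 and C2-C6.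

The chemistry is the same in both members. The H3-C3 bond breaks and the H3-C10 bond forms, carrying one hydrogen from one end of the chain to the other. Along the chain, C8-C10, C9-C11 and C2-C6 each drop to a single bond, while C3-C2, C6-C9 and C11-C8 each rise to a double bond.

The changed group stays on C11, an atom of the chain that neither gains nor loses a bond to H3. C8 stands between C11 and C10, and C9, C6 and C2 stand between C11 and C3. Each product is again an open-chain triene, now with a methylene end at C3 and a methyl group at C10.

Both kinds of energy rest on the geometries computed at B3LYP-D3(BJ)/def2-SVP, and the harmonic frequencies are computed there too; the zero of both barriers is the reactant at its lowest located minimum; a gap is called only where it is larger than 1.0 kcal/mol; all barriers here come from one level, B3LYP-D3(BJ)/def2-SVP, in the gas phase; the free energies are for 298.15 K, each molecule taken as an ideal gas at 1 atm.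

In electronic energy, the ethoxycarbonyl member has a barrier of 20.7 kcal/mol and the pentafluorophenyl member one of 22.5 kcal/mol, a gap of 1.8 kcal/mol with the ethoxycarbonyl member as the lower.

The ethoxycarbonyl member comes to a barrier of 20.2 kcal/mol in free energy, the pentafluorophenyl member to one of 21.9 kcal/mol; between the two lies a gap of 1.7 kcal/mol, the ethoxycarbonyl member being the lower.

From electronic energy to free energy the ethoxycarbonyl member's barrier moves by -0.5 kcal/mol and the pentafluorophenyl member's by -0.6 kcal/mol; the gap between the two, counted as the pentafluorophenyl member's barrier less the ethoxycarbonyl member's, changes from +1.8 kcal/mol to +1.7 kcal/mol, by 0.1 kcal/mol.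

For the 164 pairs counted in this class, which 66 reactions make up, a barrier's move has a median size of 0.7 kcal/mol, a gap's move one of 0.3 kcal/mol, and eight of ten gaps move by no more than 0.7 kcal/mol; counted over the 102 pairs whose gap is called in electronic energy: the same order in free energy in 79, the other order in none, too close to call in 23; this pair is among those counted.

Should a further pair of this class come up, take the gap in electronic energy as the estimate of the gap in free energy, usually to within 0.7 kcal/mol; a single barrier is another matter: its median move, 0.7 kcal/mol, is at least twice the gap's, 0.3 kcal/mol; these numbers leave aside how near the harmonic treatment comes to the truth.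

This pair's gap moves by 0.1 kcal/mol, within the allowance of 0.7 kcal/mol; the pair's order holds: the ethoxycarbonyl member has the lower barrier in electronic energy and in free energy.

How often such an estimate holds was counted on some computed cases of the class; for further cases it may hold less often.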